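`[H]/N=C(\N)[N:7](C)[CH2:1][CH2:6]C`

Bonds to track, by label: C6-H1, C1-H1, C1-C6 and C1-N7, in this reaction: `[H]/N=C(\N)[N:7](C)[CH2:1][CH2:6]C>>[H]/N=C(N)/[N+:7](C)=[C-:1]/[H].C[CH3:6]`. The steps of one class all share one pattern of changing bonds between the same elements; in this step a carbon-hydrogen bond forms, a carbon-carbon bond breaks, a carbon-hydrogen bond breaks and a carbon-nitrogen single bond becomes a double bond; the members are steps that start from one molecule, taken from two public data sets and computed anew. In the steps of one class the same bonds change and the same ones share an atom; the members have at most 10 non-hydrogen atoms.

The starting molecule is a guanidine. Its central carbon bears an amino group, an imine nitrogen with its own hydrogen, and N7. N7 carries a methyl group and a propyl chain. In that chain, C1 is the methylene bonded to N7, with H1 and one further hydrogen on it. C6 is the neighbouring methylene, with two hydrogens and the terminal methyl group. Note for later: C1 is the atom that loses two bonds here, and C6 and H1 end up bonded to each other. C1-H1 breaks, C1-C6 breaks, and C6-H1 forms. One molecule gives two. The small one is ethane, built from C6, its methyl group and H1. In the other, C1-N7 rises to a double bond, N7 has a formal plus charge, and C1 has a formal minus charge and bears a single hydrogen. At the saddle point, three of the four named atoms, C1, C6 and H1, form a ring, and N7 lies outside it.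

The two barriers told here count from the minimum at the reactant end of the path; in this class one molecule passes through the saddle point; all at B3LYP-D3(BJ)/def2-SVP in the gas phase, the geometries and harmonic frequencies too. The zero-point energy is the vibrational energy left at absolute zero; the saddle point's share less the starting point's is added to the electronic barrier. With zero-point energy the barrier of this step reads 68.8 kcal/mol, in electronic energy 73.8 kcal/mol: they differ by the correction, -5.0 kcal/mol. Four in five of 89 counted steps of the class show a correction from -5.6 kcal/mol to -4.2 kcal/mol, median -5.0 kcal/mol; this step's correction lies inside that range. A margin of 0.8 kcal/mol around the electronic barrier less 5.0 kcal/mol took in at least four in five of these steps: keep it for a further step. Here: 73.8 kcal/mol less 5.0 kcal/mol leaves 68.8 kcal/mol, against 68.8 kcal/mol computed: 0.0 kcal/mol apart, inside the margin.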